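A: On seeing the structures, the forecaster thought of a ring carbon that would shift from one neighbour to another. The reactant `Cc1ncn(N)c1N` is a five-membered ring, and the product `CC1(/C(N)=N/N)C=N1` is a three-membered ring with a side chain.

B: Which atoms end up where?

A: Take the labelled reaction, `C[c:2]1[n:6][cH:4][n:5](N)[c:7]1N>>C[C:2]1(/[C:7](N)=[N:5]/N)[N:6]=[CH:4]1`. C4 is bonded to N5 and N6 in the reactant. In the product C4 is bonded to C2 and N6. The small ring is made of C2, N6 and C4. C7 and N5 leave the ring and make up the side chain, each still carrying its amino group. The methyl group stays on C2.

B: So the list of changes is short.

A: C2-C4 forms and N5-C4 breaks. As drawn, C2 has four single bonds in the product.

B: How did the forecaster get from there to an energy?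

A: The forecaster reasoned that the five-membered ring would give up its special stabilisation and that a three-membered ring would be costly to build. It expected the product to lie high above the reactant. The forecaster argued that the two amino groups could push electron density into the side chain as N5-C4 stretches, but it thought that this help would not make up for what is given up. The barrier was expected to be very high for a thermal rearrangement.

B: And the look of the transition state?

A: The forecaster inferred that a step so costly in energy should have a late transition state, close to the product in character.

B: Did lengths come out of that as well?

A: Yes. The forecaster pictured C2 and C4 as partners across the ring that would have to come much closer, and it expected the new bond to be still clearly stretched in a late transition state. The forecaster assumed that N5-C4 would have to stretch a good deal before C2 could capture C4.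

B: Then the geometry. What does the saddle point look like?

A: In the optimised saddle point the reacting atoms form a ring of four atoms, and the path has a single stage. For the new bond the structure has C2-C4 at 1.73 Å at the transition state, against C2-C4 at 1.45 Å at the product end of the path.

B: And the number the forecaster had named for it?

A: The blind forecast of 1.80 Å for C2-C4 at the transition state came out 0.07 Å too long, which counts as a hit.

B: Now the bond that opens.

A: It starts with N5-C4 at 1.38 Å at the reactant end of the path, and the saddle point shows N5-C4 at 1.62 Å at the transition state. On this second distance, the forecast of 2.00 Å for N5-C4 came out 0.38 Å too long.

B: Lengths are one scale. What do the bond orders say about how far the two bonds have come?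

A: A convention beforehand: by bond order is meant the Wiberg bond order in the IAO basis, by charge the IAO charge, at B3LYP-D3(BJ)/def2-SVP. The saddle point has a C2-C4 bond order of 0.50 at the transition state and an N5-C4 bond order of 0.72.

B: Expressed as progress?

A: C2-C4 has covered 49% of the way to its product bond order, and N5-C4 has covered 39% of the way to its product bond order. The calculation also finds that on average the two forming and breaking bonds stand at 44% of their change in bond order.

B: What of the position along the path, then?

A: As to that, the blind forecast that the transition state would be late does not hold: the transition state is central.

B: Do the atoms of the opening bond change in charge?

A: N5 carries -0.03 e on N5 at the reactant end of the path and -0.23 e on N5 at the transition state. C4 carries -0.01 e on C4 at the reactant end of the path and 0.17 e on C4 at the transition state.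

B: That leaves the energies. How are they counted?

A: For all of them, barriers are counted from the minimum at the reactant end of the path; unless something else is named they are given in electronic energy, in the gas phase, at ωB97M-V/def2-TZVP//B3LYP-D3(BJ)/def2-SVP. The two ends of the path are separated by a reaction energy in electronic energy between the minima at the two ends of the path at ωB97M-V/def2-TZVP//B3LYP-D3(BJ)/def2-SVP in the gas phase that comes to 42.3 kcal/mol.

B: And how high is the climb to the saddle point?

A: Two other functionals come in beforehand. One gives a barrier in electronic energy above the minimum at the reactant end of the path at B3LYP-D3(BJ)/def2-SVP in the gas phase that comes to 92.3 kcal/mol. Another gives a barrier in electronic energy above the minimum at the reactant end of the path at M06-2X/def2-TZVP//B3LYP-D3(BJ)/def2-SVP in the gas phase that comes to 88.9 kcal/mol. The reference value is a barrier in electronic energy above the minimum at the reactant end of the path at ωB97M-V/def2-TZVP//B3LYP-D3(BJ)/def2-SVP in the gas phase that comes to 88.1 kcal/mol.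

B: Set against the figure from the structures alone?

A: The blind forecast of 62.0 kcal/mol for the barrier in electronic energy above the minimum at the reactant end of the path at ωB97M-V/def2-TZVP//B3LYP-D3(BJ)/def2-SVP in the gas phase came out 26.1 kcal/mol too low.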